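A: The forecaster could see the structures and the bonds that change, and it could see no number of the calculation. The step it faced is this: `C=C/[C:7](C(=O)N(C)C)=[CH:1]\[CH:6]=[CH:3]/[CH3:9]>>C=C[C@@H:7](C(=O)N(C)C)/[CH:1]=[CH:6]\[CH:3]=[CH2:9]`

B: Read me the drawing.

A: H9 sits on the methyl carbon C9, at one end of the chain C7, C1, C6, C3, C9. The double bond between C3 and C6 is drawn cis. C7, at the other end, carries the dimethylamide group and a vinyl group. H9-C9 breaks and H9-C7 forms, which leaves C7 saturated in the product. C9-C3 and C6-C1 each rise to a double bond, while C3-C6 and C1-C7 each drop to a single bond.

The step drawn here, read from left to right, is a [1,5]-sigmatropic hydrogen shift.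

B: What would someone with only that drawing say about the energy?

A: The forecaster reasoned that the amide and the vinyl group on C7 would lose their conjugation with the chain once C7 turned saturated. It expected an uphill step on those grounds. The forecaster argued that the amide on C7 should act as an acceptor and lower the barrier, partly offsetting that loss. It concluded that the barrier would lie a little above that of the unsubstituted parent.

B: And the geometry at the top?

A: The forecaster thought that the uphill step should shift the transition state somewhat toward the product. It expected H9 to stand slightly nearer C7 than C9. The forecaster judged the position central, since the two partial bonds should stay comparable in length.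

B: Then let us go to the calculation. How high is the pass?

A: One convention covers the energies: energies are given in free energy (low modes after Grimme, 1 M) at B3LYP-D3(BJ)/def2-TZVP//B3LYP-D3(BJ)/def2-SVP in the gas phase and a barrier is counted from the reactant at its lowest located minimum, unless something else is named. The calculation gives a 41.3 kcal/mol barrier at B3LYP-D3(BJ)/def2-TZVP//B3LYP-D3(BJ)/def2-SVP in the gas phase, in free energy (low modes after Grimme, 1 M), above the reactant at its lowest located minimum. The blind forecast of 33.0 kcal/mol for the barrier in free energy (low modes after Grimme, 1 M) above the reactant at its lowest located minimum at B3LYP-D3(BJ)/def2-TZVP//B3LYP-D3(BJ)/def2-SVP in the gas phase turned out 8.3 kcal/mol too low.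

B: And the step as a whole?

A: From end to end it carries an 8.3 kcal/mol reaction energy at B3LYP-D3(BJ)/def2-TZVP//B3LYP-D3(BJ)/def2-SVP in the gas phase, in free energy (low modes after Grimme, 1 M), between the reactant and the product, each at its lowest located minimum.

B: Where do the bonds stand at the saddle point?

A: For the bonding, charges are IAO charges and bond orders are Wiberg bond orders in the IAO basis, at B3LYP-D3(BJ)/def2-SVP. The optimised structure has a bond order of 0.43 for H9-C7 at the transition state and a bond order of 0.45 for H9-C9. Along the chain it has a bond order of 1.43 for C9-C3 and a bond order of 1.53 for C6-C1. Beside them stand a bond order of 1.38 for C3-C6 and a bond order of 1.26 for C1-C7.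

B: How far is that along the way for the bonds to hydrogen?

A: H9-C7 has covered 48% of the way to its product bond order, and H9-C9 has covered 53% of the way to its product bond order. On average the two forming and breaking bonds stand at 51% of their change in bond order. The blind forecast that the transition state would be central holds: the saddle point is central. At the transition state, H9-C9 and H9-C7 are about equally far along.

B: Does that pairing last along the whole path?

A: Along the path H9-C9 and H9-C7 change together, and along the path the bonds change in one stage. The saddle point itself has a single imaginary frequency of 1580i cm-1. Of the stretching of the two forming and breaking bonds in the imaginary mode, H9-C7 makes up 52%.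

B: Now the distances, starting on the receiving side.

A: At C7 the path ends with an H9-C7 distance of 1.10 Å at the product end of the path, and the saddle point has an H9-C7 distance of 1.45 Å at the transition state. The forecast of 1.40 Å for H9-C7 turned out 0.05 Å too short, which counts as a hit.

B: And at C9?

A: The path opens with an H9-C9 distance of 1.10 Å at the reactant end of the path, and the saddle point has an H9-C9 distance of 1.44 Å at the transition state. The forecast of 1.48 Å for H9-C9 turned out 0.04 Å too long, which counts as a hit.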